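What does it take to get from the left side of this reaction to the right side: `CC(=O)c1cccc(-[n:7]2[n:2][n:8][c:9](C)[n:4]2)c1>>CC(=O)c1cccc([N-:7][N+:4]#[C:9]C)c1.[N:2]#[N:8]`?

On seeing the structures, the forecaster pictured the ring opening at two bonds at once. The step drawn here, read from left to right, is a loss of dinitrogen from a 2,5-disubstituted tetrazole to a nitrile imine. Let us read the drawing with care before we go on. The ring holds N7, N2, N8, C9 and N4, in that order. N7 carries the aryl ring with its acetyl group, and C9 carries a methyl group. C9-N8 breaks and N7-N2 breaks, so N2 and N8 leave as dinitrogen, while N7, N4 and C9 stay together on the aryl ring. In the drawn product, N7 bears a negative charge, N4 bears a positive charge, and C9-N4 is a triple bond.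

The forecaster reasoned that the gain should be the dinitrogen molecule. It reasoned that the cost should be the lost ring and a reactive dipole. The forecaster judged that this ring should need heating to fragment, and it expected a barrier to match. The forecaster assumed that the remote acetyl group would shift that barrier only slightly. For the transition state, the forecaster expected both bonds to be stretched and still unbroken. It expected C9-N8 to be somewhat longer than N7-N2. The forecaster reasoned that the carbon end should lose its partner more readily as nitrile character develops at C9. It thought that N7-N2 would be held a little by delocalization in the remaining dipole. The forecaster concluded that the transition state should be central, with the ring clearly opened and dinitrogen still forming.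

Now let us see what the calculation makes of all that, starting with the height of the climb. Energies are given in electronic energy at ωB97M-V/def2-TZVP//B3LYP-D3(BJ)/def2-SVP in the gas phase, unless something else is named, and a barrier is counted from the minimum at the reactant end of the path. The calculation gives a barrier in electronic energy above the minimum at the reactant end of the path at ωB97M-V/def2-TZVP//B3LYP-D3(BJ)/def2-SVP in the gas phase that comes to 45.6 kcal/mol. The blind forecast of 40.0 kcal/mol for the barrier in electronic energy above the minimum at the reactant end of the path at ωB97M-V/def2-TZVP//B3LYP-D3(BJ)/def2-SVP in the gas phase lies 5.6 kcal/mol under the calculated value. The step as a whole carries an 18.2 kcal/mol reaction energy in electronic energy between the minima at the two ends of the path at ωB97M-V/def2-TZVP//B3LYP-D3(BJ)/def2-SVP in the gas phase.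

Next comes the geometry, one breaking bond at a time. The ring starts with C9-N8 measuring 1.36 Å at the reactant end of the path. The optimised structure then has C9-N8 measuring 1.77 Å at the transition state. The forecast of 2.05 Å for C9-N8 is 0.28 Å longer than the calculated value. The other breaking bond opens with N7-N2 measuring 1.33 Å at the reactant end of the path. Its computed counterpart is N7-N2 measuring 2.19 Å at the transition state. For this bond, the forecast of 1.95 Å for N7-N2 is 0.24 Å shorter than the calculated value.

That leaves the question of how far the bonds have come. Charges are IAO charges and bond orders are Wiberg bond orders in the IAO basis, at B3LYP-D3(BJ)/def2-SVP. The two breaking bonds show a bond order of 0.54 for C9-N8 at the transition state and a bond order of 0.31 for N7-N2. The remaining two changing bonds show a bond order of 1.91 for C9-N4 and a bond order of 2.51 for N2-N8. Atom N7 carries 0.15 e on N7 at the reactant end of the path, and then -0.18 e on N7 at the transition state. As to the sequence, along the path N7-N2 changes before C9-N8, and along the path the bonds change in one stage. C9-N8 has made 59% of its change in bond order at the transition state, and N7-N2 has made 76% of its change in bond order. The two breaking bonds have made 67% of their change in bond order on average. On the position of the saddle point along the path, the blind forecast that the transition state would be central does not hold: the transition state is late.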